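`C/[CH:7]=[CH:9]/CC#N.C[C:6](=[O:8])[O:5][OH:10]`

C7 carries a methyl group and C9 a cyanomethyl group, whose cyano group stands one carbon away from C9. The two carbons are joined by a trans double bond. In the other molecule, O10 carries H10 and is bonded to O5; O5 sits on the carbonyl carbon C6, which also bears O8 and a methyl group. The reaction as drawn is `C/[CH:7]=[CH:9]/CC#N.C[C:6](=[O:8])[O:5][OH:10]>>C[C@H:7]1[C@H:9](CC#N)[O:10]1.C[C:6]([OH:8])=[O:5]`. As drawn, from left to right, this step is an epoxidation of an alkene by a peracid (the Prilezhaev reaction).

In the drawing three bonds form, C7-O10, C9-O10 and H10-O8, and two break, O10-H10 and O10-O5. O10 ends in a ring with C7 and C9, while O8 ends up bearing the former H10.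

The forecaster reasoned that the cyano group would mildly dampen the double bond. It expected a barrier nudged slightly upward by that group. The forecaster reasoned that the peracid oxygen O10 would have to engage the double bond first. It expected C7-O10 to change before O10-H10. H10 should stay on O10 until O10-O5 had broken. The forecaster pictured two stages through one transition state: oxygen transfer would come first and proton relay would come second. It judged that the saddle point would be central.

The level is B3LYP-D3(BJ)/def2-SVP in the gas phase, the energies are given in electronic energy and a barrier is counted from the complex of the two partners, unless something else is named. The bond orders are of Wiberg's kind, in the IAO basis.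

Where does the transition state lie? 43% of the stretch of the path in which the bonds change lies before the transition state. The atoms to read there are O10 and its partners C7, C9, O5 and H10, with O8 as well: once 43% of the stretch of the path in which the bonds change lies behind, the electronic energy at B3LYP-D3(BJ)/def2-SVP in the gas phase has come to 18.9 kcal/mol above the complex of the two partners; C7-O10 measures 2.12 Å (bond order 0.28), C9-O10 measures 2.00 Å (0.34), H10-O8 measures 1.57 Å (0.18), O10-H10 measures 1.02 Å (0.68), O10-O5 measures 1.85 Å (0.50). The blind forecast that the transition state would be central does not hold: at the transition state the several forming and breaking bonds stand, on average, at 29% of their change in bond order; under 40% counts as early and over 60% as late, so it is early; the per cent of the stretch measures something else, the place on the way.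

How high is the climb to this point? The climb comes out as a 28.1 kcal/mol barrier above the complex of the two partners, in electronic energy at ωB97M-V/def2-TZVP//B3LYP-D3(BJ)/def2-SVP in the gas phase. The path's own energies give an 18.9 kcal/mol barrier above the complex of the two partners, in electronic energy at B3LYP-D3(BJ)/def2-SVP in the gas phase. The blind forecast of 16.5 kcal/mol for the barrier in electronic energy above the complex of the two partners at B3LYP-D3(BJ)/def2-SVP in the gas phase came out 2.4 kcal/mol too low.

Do the bonds change together or one after the other? Along the path O10-H10 lags behind O10-O5. O10-O5 reaches half of its change at 44% of the stretch of the path in which the bonds change, and O10-H10 reaches half of its change at 77% of that stretch. For C9-O10, along the path C9-O10 changes before O10-H10. For the two bonds to H10, along the path H10-O8 and O10-H10 change together. On the sequence, the blind forecast that C7-O10 would change before O10-H10 along the path has the numbers leaning its way: they put C7-O10 ahead, though not by enough on every measure for a firm call. The forecast that the path would run in two stages does not hold: along the path the bonds change in one stage.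

The next atoms to look at are H10 and O8: once 75% of the stretch of the path in which the bonds change lies behind, the electronic energy at B3LYP-D3(BJ)/def2-SVP in the gas phase has come to 5.0 kcal/mol above the complex of the two partners; C7-O10 measures 1.84 Å (bond order 0.62), C9-O10 measures 1.69 Å (0.73), H10-O8 measures 1.34 Å (0.39), O10-H10 measures 1.19 Å (0.47), O10-O5 measures 2.14 Å (0.13). At 75% of that stretch the path is not yet at its end: the energy there lies 62.2 kcal/mol above the minimum at the product end of the path. The calculation gives a -57.2 kcal/mol reaction energy between the minima at the two ends of the path, in electronic energy at B3LYP-D3(BJ)/def2-SVP in the gas phase.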